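Which end of `C=[S+][O-]` ends up on which carbon of `C#CC`, and how far apart do the two orientations lie?

Let us begin with the drawings. In `[CH2:9]=[S+:5][O-:2]` the chain runs from the methylene carbon C9 through S5 to O2. S5 carries the formal positive charge and O2 the formal negative charge, while C9 holds two hydrogens and a double bond to S5. In `C[C:8]#[CH:7]` the triple bond joins two different carbons: C8 carries the methyl group and C7 carries a single hydrogen.

Both ends of the chain have to find a partner on the alkyne, and there are two ways to pair them. The name of each path says where the methyl-bearing carbon goes. On the path called substituted carbon at oxygen, C9-C7 forms and O2-C8 forms. Its reaction is `[CH2:9]=[S+:5][O-:2].C[C:8]#[CH:7]>>C[C:8]1=[CH:7][CH2:9][S:5][O:2]1`. On the path called substituted carbon at carbon, C9-C8 forms and O2-C7 forms. Its reaction is `[CH2:9]=[S+:5][O-:2].C[C:8]#[CH:7]>>C[C:8]1=[CH:7][O:2][S:5][CH2:9]1`. On both paths C9-S5 drops to a single bond and C7-C8 drops from a triple to a double bond. Each product is a ring of five atoms with S5 bonded to O2, `C[C:8]1=[CH:7][CH2:9][S:5][O:2]1` in one case and `C[C:8]1=[CH:7][O:2][S:5][CH2:9]1` in the other. In the one ring the methyl-bearing carbon is bonded to O2, and in the other it is bonded to C9. The transition state of each path also holds a ring of five reacting atoms: C9, S5, O2 and the two alkyne carbons.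

What would one guess from the structures alone? The forecaster reasoned that the methyl group on C8 would push density toward C7. It reasoned that C7 would then carry the larger frontier orbital coefficient of the alkyne. The forecaster judged that C9 would carry the dominant coefficient in the dipole's occupied frontier orbital, and that O2 would be a comparatively poor orbital partner. C9 and C7 should therefore pair up in the new carbon-carbon bond, which would leave O2 to close onto C8. The forecaster thought that the product with the methyl-bearing carbon on oxygen would be the more stabilized alkene, and it thought that some of this would be felt at the transition state. The forecaster expected that the substituted carbon at oxygen path would have the lower barrier, and it guessed a definite size for the gap.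

Barriers are counted from the separated molecules; unless something else is named they are given in electronic energy, in the gas phase, at ωB97M-V/def2-TZVP//B3LYP-D3(BJ)/def2-SVP. The blind forecast that the substituted carbon at oxygen path would have the lower barrier holds: the barrier in electronic energy above the separated molecules at ωB97M-V/def2-TZVP//B3LYP-D3(BJ)/def2-SVP in the gas phase on the substituted carbon at carbon path, 24.6 kcal/mol, is higher than that on the substituted carbon at oxygen path, 20.9 kcal/mol. Turning to the size of the gap, the blind forecast of 2.5 kcal/mol for the gap by which the substituted carbon at oxygen path would lie below the other, both barriers taken in electronic energy above the separated molecules at ωB97M-V/def2-TZVP//B3LYP-D3(BJ)/def2-SVP in the gas phase, came out 1.2 kcal/mol too small, which counts as a hit.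

Now let us walk each path to its transition state. The charges are IAO charges and the bond orders are of Wiberg's kind, in the IAO basis, at B3LYP-D3(BJ)/def2-SVP. Take the two new bonds of the substituted carbon at oxygen path: C9-C7 has made 38% of its change in bond order at the transition state of the substituted carbon at oxygen path, and O2-C8 has made 21% of its change in bond order. At the transition state of the substituted carbon at oxygen path, C9-C7 is further along than O2-C8. Turning to the other path, C9-C8 has made 36% of its change in bond order at the transition state of the substituted carbon at carbon path, and O2-C7 has made 26% of its change in bond order. The transition state is early in both paths.

Side by side in the calculation, the barrier in electronic energy above the separated molecules at ωB97M-V/def2-TZVP//B3LYP-D3(BJ)/def2-SVP in the gas phase of the substituted carbon at oxygen path lies 3.7 kcal/mol below that of the substituted carbon at carbon path. The substituted carbon at oxygen path is favoured over the substituted carbon at carbon path, of the paths computed. The products can be set side by side as well: the reaction energy in electronic energy between the separate, relaxed molecules of the two sides at ωB97M-V/def2-TZVP//B3LYP-D3(BJ)/def2-SVP in the gas phase on the substituted carbon at carbon path, -50.1 kcal/mol, is higher than that on the substituted carbon at oxygen path, -53.4 kcal/mol. Another pair of barriers belongs beside these: the barrier in electronic energy above the separated molecules at B3LYP-D3(BJ)/def2-SVP in the gas phase on the substituted carbon at carbon path, 14.4 kcal/mol, is higher than that on the substituted carbon at oxygen path, 11.0 kcal/mol.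

What sets the two transition states apart? Start at the methylene end of the chain, where the charge on C9 at the transition state of the substituted carbon at carbon path, -0.45 e, and that at the transition state of the substituted carbon at oxygen path, -0.44 e, are about the same. The alkyne carbons come next, with a charge of -0.25 e on C7 at the transition state of the substituted carbon at oxygen path and a charge of 0.06 e on C8. On the other path the alkyne carbons carry a charge of -0.05 e on C8 at the transition state of the substituted carbon at carbon path and a charge of -0.14 e on C7. The oxygen end of the chain remains: the charge on O2 at the transition state of the substituted carbon at oxygen path, -0.74 e, is more negative than that at the transition state of the substituted carbon at carbon path, -0.70 e.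

Does the charge on O2 go along with the barrier here?

In this pair the lower barrier in electronic energy above the separated molecules at ωB97M-V/def2-TZVP//B3LYP-D3(BJ)/def2-SVP in the gas phase goes with the more negative charge on O2 at the transition state.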